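In `FC(F)(F)Oc1ccc([C:2]#[N+:3][CH-:9][CH:8]=[CH2:5])cc1>>FC(F)(F)Oc1ccc([C:2]2=[N:3][CH:9]=[CH:8][CH2:5]2)cc1`, which bonds have to be made and broken, and what should I allow for on the barrier of a step like this one?

The one bond to be made is C2-C5, and every pair of atoms bonded in the reactant stays bonded. As drawn, from left to right, this step is a 1,5-electrocyclisation of a C-vinyl nitrile ylide.

Take the reactant along its open chain of five atoms: C2, N3, C9, C8 and C5. C2 is attached to a benzene ring, and that ring carries a trifluoromethoxy group para to C2. C2 bears no hydrogen and is joined to N3 by a triple bond. N3 carries the formal positive charge. Next along the chain comes C9, which bears one hydrogen and the formal negative charge, and C9 is joined to C8, which also bears one hydrogen. C8 is joined by a double bond to C5, a terminal methylene carbon.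

The two ends of the chain, C2 and C5, are the atoms that meet. In the same step, C2-C5 closes, C8-C5 drops to a single bond and C9-C8 rises to a double bond. C2-N3, triple on the left, is double on the right. The product is neutral and holds a new five-membered ring, with C2 as its aryl-bearing carbon and the methylene carbon C5 now bonded to C2.

The geometries come from B3LYP-D3(BJ)/def2-SVP; the barriers, electronic energies in the gas phase, count from the reactant at its lowest located minimum. 11.7 kcal/mol at B3LYP-D3(BJ)/def2-SVP, 11.1 kcal/mol at B3LYP-D3(BJ)/def2-TZVP: this step's barrier moves by -0.6 kcal/mol between the two. Its class, 73 steps computed alike, has a median of -0.7 kcal/mol for that change, with eight of ten from -1.1 kcal/mol to -0.4 kcal/mol: this step lies inside that span. An estimate for a next step of the class computed alike: its barrier at B3LYP-D3(BJ)/def2-SVP and the class's median on top, 0.4 kcal/mol either way, for the barrier at B3LYP-D3(BJ)/def2-TZVP; eight of ten or more of the counted steps bear that out. Left as it stands, this step's 11.7 kcal/mol at B3LYP-D3(BJ)/def2-SVP lies 0.6 kcal/mol from its barrier at B3LYP-D3(BJ)/def2-TZVP; adding the median gives 11.0 kcal/mol and leaves 0.1 kcal/mol: within the allowance. This step belongs to the 73 steps counted.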